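How does the barrier of this ring closure respond when the group on the alkyne's methylene is changed from 2-fluorophenyl to trifluoromethyl?

Start with the drawing, before any energy. The reaction of the 2-fluorophenyl member is `[CH2:2]=[NH+:6][CH2-:1].Fc1ccccc1C[C:4]#[CH:8]>>Fc1ccccc1C[C:4]1=[CH:8][CH2:2][NH:6][CH2:1]1`. The three-atom partner `[CH2:2]=[NH+:6][CH2-:1]` is the same in both members, with C1 and C2 joined through N6. The alkyne partner here is `Fc1ccccc1C[C:4]#[CH:8]`, whose terminal carbon is C8 and whose internal carbon is C4. Two bonds form, C2-C8 and C1-C4, while C2-N6 drops to a single bond and C4-C8 drops from a triple to a double bond. The product `Fc1ccccc1C[C:4]1=[CH:8][CH2:2][NH:6][CH2:1]1` carries a ring of five atoms. In the trifluoromethyl member the alkyne is `[CH:8]#[C:4]CC(F)(F)F`. Now look at where the change sits. C4 bears a methylene, and the varied group hangs on that methylene, one atom away from a carbon that gains a bond. C8 carries its hydrogen in both members.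

What could one say from these structures alone? The forecaster reasoned that the filled orbital of the three-atom partner would meet the empty orbital of the alkyne. It reasoned that a trifluoromethyl group should draw density out of the alkyne even through the methylene. That should make C4 a better partner for C1. The forecaster expected the 2-fluorophenyl group to be a much weaker acceptor at this distance. The forecaster pictured the aryl ring binding the other partner in a deeper complex, and it reasoned that this stabilisation would be partly paid back on the way to the transition state. The trifluoromethyl member should have only a shallow complex to start from. The forecaster concluded that the trifluoromethyl member would have the lower barrier, and it guessed a figure for the gap.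

Here the level is ωB97M-V/def2-TZVP//B3LYP-D3(BJ)/def2-SVP in the gas phase, energies are told in electronic energy and a barrier is measured from the complex of the two partners, save where something else is named. On the ranking of the two members, the blind forecast that the trifluoromethyl member would have the lower barrier holds: the barrier in electronic energy above the complex of the two partners at ωB97M-V/def2-TZVP//B3LYP-D3(BJ)/def2-SVP in the gas phase for the trifluoromethyl member, 3.3 kcal/mol, is lower than that for the 2-fluorophenyl member, 7.4 kcal/mol. The blind forecast of 1.5 kcal/mol for the gap by which the trifluoromethyl member would lie below the other, both barriers taken in electronic energy above the complex of the two partners at ωB97M-V/def2-TZVP//B3LYP-D3(BJ)/def2-SVP in the gas phase, came out 2.6 kcal/mol too small. For the pair as computed, the barrier in electronic energy above the complex of the two partners at ωB97M-V/def2-TZVP//B3LYP-D3(BJ)/def2-SVP in the gas phase of the 2-fluorophenyl member lies 4.1 kcal/mol above that of the trifluoromethyl member.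

Now take each transition state, one bond at a time. The bond orders are of Wiberg's kind, in the IAO basis and the charges are IAO charges, at B3LYP-D3(BJ)/def2-SVP. The varied group stands one methylene from C4, and the bond to ask about now is C1-C4. C1-C4 at the transition state of the trifluoromethyl member, 2.54 Å, is longer than that bond at the transition state of the 2-fluorophenyl member, 2.50 Å. Next comes the bond at the terminal carbon, C2-C8, and then the charges on the reacting atoms. The two members are about the same in the C2-C8 distance, the charge on C2, the charge on C1 and the charge on C4, all at the transition state. One atom remains, C8, and the calculation shows C8 with a charge of -0.26 e at the transition state of the 2-fluorophenyl member, with C8 with a charge of -0.24 e at the transition state of the trifluoromethyl member beside it.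

How evenly do the two new bonds develop within each member? C2-C8 at the transition state of the 2-fluorophenyl member, 2.51 Å, and C1-C4, 2.50 Å, are about the same, and C2-C8 and C1-C4 are about equally far along at the transition state of the 2-fluorophenyl member. C2-C8 at the transition state of the trifluoromethyl member, 2.52 Å, and C1-C4, 2.54 Å, are about the same, and C2-C8 and C1-C4 are about equally far along at the transition state of the trifluoromethyl member. And where on the path do these saddle points stand? The transition state is early in both members.

Where does the step end? It ends at the ring drawn above, and the reaction energy in electronic energy between the minima at the two ends of the path at ωB97M-V/def2-TZVP//B3LYP-D3(BJ)/def2-SVP in the gas phase for the 2-fluorophenyl member, -80.9 kcal/mol, is higher than that for the trifluoromethyl member, -85.1 kcal/mol.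

One last pair of barriers is worth reading. The calculation also has a barrier of 7.0 kcal/mol in electronic energy above the complex of the two partners at B3LYP-D3(BJ)/def2-SVP in the gas phase for the 2-fluorophenyl member. Beside it stands a barrier of 2.5 kcal/mol in electronic energy above the complex of the two partners at B3LYP-D3(BJ)/def2-SVP in the gas phase for the trifluoromethyl member.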